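Settle in, and look at what the forecaster had in front of it: the structures, the two bonds that change and the question to answer. What could it not see? Any number from the calculation. You get the same view: `n12c(nnc1CC1CC1)[c:8](c(N1CCC(CC1)c1cc(OCCOC)ccc1)cc2)[Cl:6].C[S-:7]>>N1(c2ccn3c(nnc3CC3CC3)[c:8]2[S:7]C)CCC(CC1)c1cc(OCCOC)ccc1.[Cl-:6]`. In kind, the step is an attack by an anion at a halogen-bearing aromatic carbon. On the left, C8 is a ring carbon that bears Cl6, and the methanethiolate carries its negative charge on S7. On the right, S7 sits on C8 and Cl6 stands alone as chloride. So C8-S7 forms and C8-Cl6 breaks.

What did the forecaster make of this? The forecaster reasoned, mistakenly, that negative charge entering the six-membered ring could spread onto the triazole nitrogens; for attack at C8, resonance puts that charge on carbons of the six-membered ring instead. It argued that the piperidine nitrogen on the neighbouring carbon would push density toward C8. The forecaster judged the ring to be only moderately electrophilic. It thought a sulfur anion less aggressive in the gas phase than an oxygen anion. The forecaster expected chloride to be a good leaving group and the step to be exothermic. A downhill step should have a transition state slightly early to central.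

What would that mean for the bonds? The forecaster expected a stretched C8-Cl6 and a forming C8-S7 at the saddle. And the height? The forecaster reasoned that the barrier would include an entropy penalty and that the donor amine would raise it further.

Now put the calculation beside all this. Energies and coordinates were taken from OrbMol v2, a neural network potential. The zero is the complex of the two partners, with gas-phase free energy (298 K, 1 atm, Grimme's treatment of low modes).

How high is the climb? The calculation finds a barrier that comes to 27.2 kcal/mol. The blind guess of 18.0 kcal/mol for the barrier proved 9.2 kcal/mol too low. Across the step as a whole, you have a reaction energy of -32.7 kcal/mol from one end of the path to the other, where the products stay together as one complex. Just one starting conformer and arrangement of the partners was followed.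

Turn next to the bonds. Wiberg bond orders and charges are from GFN2-xTB. How much bonding do you see at the transition state? The computed structure has a bond order of 0.48 for C8-S7 at the transition state beside a bond order of 0.92 for C8-Cl6.

Now the lengths, and begin with the bond to chlorine. You read C8-Cl6 at 1.73 Å at the reactant end and C8-Cl6 at 1.78 Å at the transition state. The guess of 2.12 Å for C8-Cl6 ended up 0.34 Å too long.

What about the bond to sulfur? Here you read C8-S7 at 1.76 Å at the product end and C8-S7 at 2.21 Å at the saddle point. The guess of 2.22 Å for C8-S7 was 0.01 Å too long. The potential mimics ωB97M-V in def2-TZVPD. The energy of the saddle point was lowered by three tenths of a kcal/mol, a shift fitted to DFT on similar steps.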